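`F[C+]([CH:2]=[CH2:3])[CH:8]=[CH2:9]`

Same in both reactions: a cationic carbon carries two vinyl arms, one arm made of C2 and C3, the other of C8 and C9. The outer ends of the arms join. C3-C9 forms. C2-C3 drops to a single bond. C8-C9 drops to a single bond. Written out for the fluoro member, the step is `F[C+]([CH:2]=[CH2:3])[CH:8]=[CH2:9]>>FC1=[CH:8][CH2:9][CH2:3][CH+:2]1`. Its product `FC1=[CH:8][CH2:9][CH2:3][CH+:2]1` has a five-membered ring, and the 3-furyl product `[CH:8]1=C(c2ccoc2)[CH+:2][CH2:3][CH2:9]1` has one too. In both products the positive charge is drawn on C2, and the double bond runs from C8 to the carbon that holds the group.

The one change is that group. The fluoro member starts from `[CH2:3]=[CH:2][C+](F)[CH:8]=[CH2:9]`, the 3-furyl member from `[CH2:3]=[CH:2][C+]([CH:8]=[CH2:9])c1ccoc1`. The group stands on the central cationic carbon, right next to C2 and C8. Neither end of the new bond carries it, and its carbon is on none of the bonds that form. Two things are open for me here. How high is the barrier with each group? And does the swap show up at C3 and C9, the atoms that actually meet?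

Convention to remember for everything below: energies are given in electronic energy at ωB97M-V/def2-TZVP//B3LYP-D3(BJ)/def2-SVP in the gas phase, unless something else is named, and a barrier is counted from the reactant at its lowest located minimum. In the calculation, from the 3-furyl member to the fluoro member the barrier in electronic energy above the reactant at its lowest located minimum at ωB97M-V/def2-TZVP//B3LYP-D3(BJ)/def2-SVP in the gas phase goes up by 1.7 kcal/mol, from 14.3 kcal/mol to 16.0 kcal/mol.

Now the two transition states. One note before reading them: the bond orders are of Wiberg's kind, in the IAO basis and the charges are IAO charges, at B3LYP-D3(BJ)/def2-SVP. How far along the path does each member stand at its saddle point? Computed, the transition state of the fluoro member is early, and the transition state of the 3-furyl member is central.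

Next, the two atoms of the new bond. What charge sits on C3 and on C9 in each member, and do the two ends match? The calculation places a charge of -0.16 e on C3 at the transition state of the fluoro member and a charge of -0.16 e on C9. Beside that pair stand a charge of -0.18 e on C3 at the transition state of the 3-furyl member and a charge of -0.18 e on C9.

Where does each closure end, measured from its open cation? Computed, the reaction energy in electronic energy between the separate, relaxed molecules of the two sides at ωB97M-V/def2-TZVP//B3LYP-D3(BJ)/def2-SVP in the gas phase for the 3-furyl member, -10.6 kcal/mol, and that for the fluoro member, -10.1 kcal/mol, are about the same.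

One more look at the two barriers, from the calculation: the barrier in electronic energy above the reactant at its lowest located minimum at B3LYP-D3(BJ)/def2-SVP in the gas phase for the 3-furyl member, 16.1 kcal/mol, is lower than that for the fluoro member, 18.7 kcal/mol.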